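`FC(F)(F)C(F)(F)[CH:8]=[CH2:2].FC(F)(F)[C:7](=[O:4])[O:10][OH:6]>>FC(F)(F)C(F)(F)[C@@H:8]1[CH2:2][O:6]1.FC(F)(F)[C:7]([OH:4])=[O:10]`

`FC(F)(F)C(F)(F)[CH:8]=[CH2:2].C[C:7](=[O:4])[O:10][OH:6]>>FC(F)(F)C(F)(F)[C@@H:8]1[CH2:2][O:6]1.C[C:7]([OH:4])=[O:10]`

The pair shown is made of two reactions of a single class: from left to right as drawn, an epoxidation of an alkene by a peracid (the Prilezhaev reaction) each time.

The single change between the two structures is the group on C7: a trifluoromethyl group in the trifluoromethyl member, a methyl group in the methyl member. Two molecules stand on the left-hand side of each reaction. One is an alkene with the double bond C2-C8, where C2 is a methylene end and C8 carries a pentafluoroethyl group. The other is a peracid: C7 has a double bond to O4 and a single bond to O10, O10 is bonded to O6, and O6 is bonded to H6. Two molecules stand on the right-hand side as well: an epoxide and a carboxylic acid.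

For both members, the right-hand side has the new bonds C2-O6 and C8-O6, which close a three-membered ring of C2, C8 and O6, and the new bond H6-O4. The bonds O6-H6 and O6-O10 are gone. C2-C8 drops to a single bond, C7-O4 drops to a single bond, and O10-C7 rises to a double bond.

On the left-hand side, the changed group sits directly on C7, an atom whose bonds change, and C7 is bonded to O4 and O10. O6 lies one atom beyond O10. On the right-hand side, the group is still on C7, now in the carboxylic acid, a separate molecule from the epoxide ring that contains O6.

What is compared throughout is the electronic reaction energy at B3LYP-D3(BJ)/def2-SVP; right-hand side less left-hand side, taken between the separate, relaxed molecules of the two sides: that is either member's reaction energy; in the solvent model no structure is relaxed again: reactants and products stand as optimised in the gas phase; which member has the lower, that is the more negative, reaction energy is said only for differences above 1.0 kcal/mol.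

Taken in the gas phase, the reaction energy is -49.8 kcal/mol in the trifluoromethyl member's case and -46.2 kcal/mol in the methyl member's, so that the trifluoromethyl member lies 3.6 kcal/mol lower.

In a conductor-like polarizable continuum model of acetonitrile, -53.2 kcal/mol is computed as the reaction energy of the trifluoromethyl member, -48.4 kcal/mol as that of the methyl member: the trifluoromethyl member is lower in reaction energy by 4.8 kcal/mol.

The difference, the methyl member's reaction energy less the trifluoromethyl member's, is itself a reaction energy: that of a formal exchange, the methyl member's reaction run forwards and the trifluoromethyl member's run backwards.

From the gas phase to the conductor-like model of acetonitrile, -3.4 kcal/mol is the shift of the trifluoromethyl member's reaction energy and -2.2 kcal/mol that of the methyl member's; the difference reads +3.6 kcal/mol in the gas phase and +4.8 kcal/mol in the conductor-like model of acetonitrile and so changes by 1.2 kcal/mol.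

The count for this class covers 570 pairs built from 412 reactions: one reaction energy shifts by 2.7 kcal/mol and a pair's difference by 0.3 kcal/mol (median sizes); in eight pairs out of ten the difference changes by 0.8 kcal/mol at most; a lower member can be named in the gas phase in 314 pairs: in the conductor-like model of acetonitrile the same member is lower in 288, the other in none, and the call is too close in 26; this pair was itself counted.

Given a further pair from this class, carry the difference in the gas phase over unchanged; eight times out of ten the difference in the conductor-like model of acetonitrile lies within 0.8 kcal/mol of that; the lower member stays the lower in 288 of 314 pairs that can be ranked; one reaction energy alone shifts by 2.7 kcal/mol in the median, at least double the 0.3 kcal/mol of a difference; agreement between the two settings is counted; the accuracy of the continuum model is a separate matter.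

Held against that rule, this pair's difference changes by 1.2 kcal/mol, outside the rule's 0.8 kcal/mol; the trifluoromethyl member stays the lower member, in the gas phase and in the conductor-like model of acetonitrile.

How often such an estimate holds was counted on some computed cases of the class; for further cases it may hold less often.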